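Let us put on the board what the forecaster could see, and what not. It could see the two drawn structures, the list of bonds that change, the method and the medium. It saw no geometry, no energy, no charge from any calculation.

The structures are these. The reactant is `C[N-:8][N:7](N=[NH2+])[CH3:1]` and the product is `C[N:8](/[N:7]=N/N)[CH3:1]`. In the reactant the methyl carbon C1 is bonded to N7, and N7 has as neighbour N8, which is drawn with a negative formal charge and bears a methyl group of its own. At the other side of the nitrogen chain a terminal nitrogen is drawn with a positive formal charge. In the product both methyl groups are on N8, N7 is drawn with a double bond to the next nitrogen of the chain, the double bond from that nitrogen to the terminal one has dropped to a single bond, and no formal charges remain. Between the two pictures C1-N7 breaks and C1-N8 forms. With N7 and N8 bonded to each other, the three reacting atoms make a ring of three at the saddle point.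

Now the forecast. The forecaster reasoned that the separated charges of the reactant would both be removed by the shift of the methyl group. It pictured C1 bridging the two nitrogens at the transition state, and it expected the two partial bonds to carbon to be about equally developed. The forecaster argued that a saturated carbon has no orbital to stabilise such a bridge, so some barrier should remain. It thought that the lone pair on the anionic nitrogen would donate into the antibonding orbital of the breaking bond, and that this should bring the barrier down relative to a neutral shift. On geometry, the forecaster reasoned that a methyl group spanning two directly bonded nitrogens could not have both partial bonds very long. It expected the forming bond to be the longer of the two, because it thought the driving force would push the transition state toward the reactant side. The forecaster judged the transition state to be central.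

We turn to the calculation, geometry before energy. At the bridged carbon the calculation gives 1.86 Å for C1-N7 and 2.02 Å for C1-N8 at the transition state. For what comes next we need a convention: the bond orders are of Wiberg's kind, in the IAO basis and the charges are IAO charges, at B3LYP-D3(BJ)/def2-SVP on the data set's geometries. With that in hand, the calculation gives a C1-N7 bond order of 0.46 at the transition state and a C1-N8 bond order of 0.41. On how far each has changed: C1-N7 has made 52% of its change in bond order, and C1-N8 has made 39% of its change in bond order. For the pair, on average the two forming and breaking bonds stand at 46% of their change in bond order. The charges on the ring of three come out as a charge of -0.23 e on N8, a charge of -0.23 e on C1 and a charge of 0.01 e on N7.

Now we ask how high the saddle point stands, and again a convention is needed: energies are given in electronic energy at B3LYP-D3/TZVP in the gas phase, unless something else is named, and a barrier is counted from the reactant as the data set optimised it on its own. The energies are the RGD1 data set's own, at B3LYP-D3/TZVP; the set assigned the saddle point to this reaction with a trained classifier and reports no path followed from it at a DFT level; bond orders and charges are ours, at B3LYP-D3(BJ)/def2-SVP on the data set's geometries. The data set lists this step in the opposite direction: the side told here as the reactant is the one that it lists as the product, and the barrier told here is counted from the data set's own energies of the saddle point and of that side. For the methyl shift the calculation gives a 58.4 kcal/mol barrier in electronic energy at B3LYP-D3/TZVP in the gas phase (above the reactant as the data set optimised it on its own). Between the two sides it gives a reaction energy in electronic energy at B3LYP-D3/TZVP in the gas phase (between the molecules of the two sides, each as the data set optimised it on its own) that comes to -17.8 kcal/mol. For the way back the calculation gives a reverse barrier in electronic energy at B3LYP-D3/TZVP in the gas phase (above the product as the data set optimised it on its own) that comes to 76.2 kcal/mol.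

That leaves the verdicts, one item at a time. On the breaking bond: the blind forecast of 1.92 Å for C1-N7 at the transition state came out 0.06 Å too long, which counts as a hit. On the forming bond: the forecast of 2.03 Å for C1-N8 came out 0.01 Å too long, which counts as a hit. On the position of the saddle point: the blind forecast that the transition state would be central holds: the saddle point is central. On the barrier: the blind forecast of 23.0 kcal/mol for the barrier in electronic energy at B3LYP-D3/TZVP in the gas phase (above the reactant as the data set optimised it on its own) came out 35.4 kcal/mol too low.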